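In `CC[N+:9](=[CH2:6])[O-:4].c1coc([C:7]#[N:1])n1>>CC[N:9]1[CH2:6][N:1]=[C:7](c2ncco2)[O:4]1`, two bonds have to be made: C6-N1 forms between the methylene carbon and the nitrile nitrogen, and O4-C7 forms between the oxygen and the nitrile carbon. Nothing is drawn as broken: C6-N9 drops to a single bond, and N1-C7 drops to a double bond. The ethyl group stays on N9, and the oxazole ring stays on C7. The product holds a new five-membered ring of N9, C6, N1, C7 and O4. The step drawn here, read from left to right, is a 1,3-dipolar cycloaddition of a nitrone to a nitrile.

How high is the saddle point between these two ends? From which starting point is that height counted, what happens to it on the same geometries at other levels of theory, and what does a continuum solvent do to it?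

Unless something else is named, an energy here is an electronic energy at ωB97M-V/def2-TZVP on geometries from B3LYP-D3(BJ)/def2-SVP in the gas phase, and a barrier is counted from the separated molecules. On that convention, the calculation finds a 10.7 kcal/mol barrier in electronic energy above the separated molecules at ωB97M-V/def2-TZVP//B3LYP-D3(BJ)/def2-SVP in the gas phase. The separated molecules are one possible zero. The two partners also form a complex at the reactant end of the path, and this minimum is a starting point of its own. For the same saddle point, the calculation then has a 17.8 kcal/mol barrier in electronic energy above the complex of the two partners at ωB97M-V/def2-TZVP//B3LYP-D3(BJ)/def2-SVP in the gas phase. How far apart do the two zeros lie at the level of the optimisation? Counted from the complex of the two partners the barrier in electronic energy at B3LYP-D3(BJ)/def2-SVP in the gas phase is 8.9 kcal/mol higher than counted from the separated molecules. Keep basis-set superposition in mind: with a double-zeta basis, partners that sit close use each other's basis functions, so the complex and the saddle point both come out a few kcal/mol too low relative to the separated molecules.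

The next variable is the level of theory. The structures stay as optimised, and only the method for the energy is exchanged. On the geometries optimised at B3LYP-D3(BJ)/def2-SVP, the saddle point's and those of the minima on both sides, the barrier in electronic energy above the separated molecules in the gas phase comes to 7.6 kcal/mol at B3LYP-D3(BJ)/def2-SVP, 12.7 kcal/mol at B3LYP/6-31G(d), 9.1 kcal/mol at PBE0-D3(BJ)/def2-TZVP, 13.5 kcal/mol at ωB97X-D/def2-TZVP and 10.7 kcal/mol at ωB97M-V/def2-TZVP. Each of the other levels can be set against the one that made the geometries. Here, in electronic energy in the gas phase, the change from B3LYP-D3(BJ)/def2-SVP to B3LYP/6-31G(d)//B3LYP-D3(BJ)/def2-SVP raises the barrier, counted from the separated molecules, by 5.1 kcal/mol. Likewise, in electronic energy in the gas phase, the change from B3LYP-D3(BJ)/def2-SVP to PBE0-D3(BJ)/def2-TZVP//B3LYP-D3(BJ)/def2-SVP raises the barrier, counted from the separated molecules, by 1.5 kcal/mol. Finally among the levels, in electronic energy in the gas phase, the change from B3LYP-D3(BJ)/def2-SVP to ωB97X-D/def2-TZVP//B3LYP-D3(BJ)/def2-SVP raises the barrier, counted from the separated molecules, by 5.9 kcal/mol.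

The last variation is the medium, tried with two continuum models of one solvent. Going from the gas phase to a conductor-like polarizable continuum model of acetonitrile at B3LYP-D3(BJ)/def2-SVP, in electronic energy, raises the barrier, counted from the separated molecules, by 1.7 kcal/mol, and going from the gas phase to the SMD (solvation model based on density) continuum model of acetonitrile at B3LYP-D3(BJ)/def2-SVP, in electronic energy, moves the barrier, counted from the separated molecules, by 0.5 kcal/mol, which counts as about the same. A second solvent enters through the same two kinds of continuum model: going from the gas phase to a conductor-like polarizable continuum model of toluene at B3LYP-D3(BJ)/def2-SVP, in electronic energy, moves the barrier, counted from the separated molecules, by 0.9 kcal/mol, which counts as about the same, and going from the gas phase to the SMD (solvation model based on density) continuum model of toluene at B3LYP-D3(BJ)/def2-SVP, in electronic energy, moves the barrier, counted from the separated molecules, by 0.7 kcal/mol, which counts as about the same.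

The path ends at the five-membered ring of the product, with C6-N1 and O4-C7 as new bonds. The path has a reaction energy in electronic energy between the minima at the two ends of the path at B3LYP-D3(BJ)/def2-SVP in the gas phase that comes to -18.9 kcal/mol. The step has a reaction energy in electronic energy between the minima at the two ends of the path at ωB97M-V/def2-TZVP//B3LYP-D3(BJ)/def2-SVP in the gas phase that comes to -22.0 kcal/mol.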